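`N#Cc1cc([c:6](nc1NCCCC1CCN(CC1)Cc1ccccc1)[Cl:9])C#N.c1ccc[n-:1]1`

What barrier and what transition-state lengths of C6-N1 and C6-Cl9 belong to the step `N#Cc1cc([c:6](nc1NCCCC1CCN(CC1)Cc1ccccc1)[Cl:9])C#N.c1ccc[n-:1]1>>c1c(cccc1)CN1CCC(CC1)CCCNc1n[c:6](-[n:1]2cccc2)c(cc1C#N)C#N.[Cl-:9]`?

On seeing the structures, the forecaster thought that N1 of the pyrrolide should attack C6 and that chloride should leave. The forecaster reasoned that C6 stood next to the ring nitrogen, ortho to one cyano group and para to the other. It reasoned that C6 was unusually electrophilic, because the charge arriving on addition could spread onto the ring nitrogen and both nitriles. The forecaster judged that chloride would leave any adduct easily, so the highest point should be the addition of N1 to C6. At the saddle point, N1 was expected to be short of a full bond to C6. The forecaster pictured the bond from C6 to chlorine as stretched there, with the ring carbon puckering. The forecaster reasoned that two costs would raise the barrier. It expected the pyrrolide to rest against the amine hydrogen or a ring hydrogen, and it argued that part of that attraction would have to be given up to reach C6. The forecaster mistakenly took the second cost to be the loss of the pyrrolide's delocalization, but N1 can bond through its in-plane lone pair and the ring keeps its aromatic sextet.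

The step is an attack of an anion at an aromatic carbon that carries a halogen.

The neural network potential OrbMol v2 produced both energies and geometries.

Before any energy, the terms must be fixed: the measure is gas-phase electronic energy, from the partners' complex.

How high is the step? The computation yields a barrier of 4.7 kcal/mol. The blind guess of 9.0 kcal/mol for the barrier turned out 4.3 kcal/mol too high. For the whole step, the energy change is a -39.4 kcal/mol reaction energy from the first minimum to the last, with the products together as one complex. The barrier is counted from one conformer and arrangement of the partners, and a lower one is not ruled out.

Two bonds change in this step: C6-N1 forms and C6-Cl9 breaks. The next question is how far each has changed at the transition state. Charges and Wiberg bond orders are from GFN2-xTB. The computed structure shows a bond order of 0.26 for C6-N1 at the saddle and a bond order of 0.95 for C6-Cl9. Between the partners, the pyrrolide has given up electron density at the transition state, and the substrate has taken up electron density at the saddle point.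

Now the lengths, beginning with the bond that forms. Computed geometry places C6-N1 at 1.40 Å at the product end of the path and C6-N1 at 2.24 Å at the saddle. The guess of 1.95 Å for C6-N1 came out 0.29 Å too short. The bond that breaks is the remaining length to settle. For this one the optimised structures have C6-Cl9 measuring 1.74 Å in the path's first minimum and C6-Cl9 at 1.75 Å in the transition structure. The guess of 1.90 Å for C6-Cl9 was 0.15 Å too long. The potential approximates ωB97M-V in def2-TZVPD. A fit to DFT on related steps lowered the energy of the saddle point by three tenths of a kcal/mol.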